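The question is which bonds change in this step and what barrier the calculation gives for it. As drawn in `[CH3:6][OH:3].CC(=O)N(C)C(C)(C)[CH:9]=[O:5]>>[CH2:6]=[O:3].CC(=O)N(C)C(C)(C)[CH2:9][OH:5]`, C6 is the carbon of the alcohol and carries O3 and hydrogens alone, while C9 is the aldehyde carbon, joined to a quaternary carbon that bears two methyl groups and the nitrogen of a tertiary amide, itself bearing a methyl and an acetyl group.

As drawn, from left to right, this step is an uncatalysed transfer of two hydrogens from an alcohol to a carbonyl group.

In the alcohol `[CH3:6][OH:3]`, C6 carries H6 and two further hydrogens, and O3 carries H3. In the aldehyde `CC(=O)N(C)C(C)(C)[CH:9]=[O:5]`, C9 carries one hydrogen and is doubly bonded to O5. Two bonds break: H6-C6 and O3-H3. Two bonds form: H6-C9 and H3-O5. H6 is bonded to carbon on both sides of the arrow, and H3 to oxygen on both sides. C6-O3 rises to a double bond, and C9-O5 drops to a single bond. New on the right are `[CH2:6]=[O:3]`, in which C6 bears two hydrogens, and the primary alcohol `CC(=O)N(C)C(C)(C)[CH2:9][OH:5]`, in which C9 bears the former H6 and O5 bears the former H3.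

The two barriers are taken from the separated molecules; one level serves throughout, B3LYP-D3(BJ)/def2-SVP in the gas phase, for geometries and harmonic frequencies too; in this class two molecules meet at the saddle point. Vibrations keep half a quantum each even at absolute zero: the zero-point energy; its change on the way to the saddle point goes into the barrier. For this step the calculation gives 22.9 kcal/mol in electronic energy and 21.0 kcal/mol with zero-point energy: its correction is -1.9 kcal/mol. 131 of this class's steps give a median correction of -2.4 kcal/mol; their middle four fifths span -2.9 kcal/mol to -2.0 kcal/mol; the step told here lies over that range. An estimate for a further step of the class: its electronic barrier with 2.4 kcal/mol taken off, give or take 0.5 kcal/mol; at least four counted steps in five bear that out. Checked on this step itself: 20.5 kcal/mol from the rule, 21.0 kcal/mol from the calculation, a distance of 0.5 kcal/mol, inside the margin; the margin is the greater distance from the median to an end of the range, so a step past the end nearer the median may still fall inside it. With the geometries unchanged, a better level, ωB97M-V/def2-TZVP, gives this step an electronic barrier of 31.7 kcal/mol.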